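The bonds to make and break come straight from the drawing: `Cl[c:8]1o[cH:3][cH:1][cH:5]1.O=C1C=CC(=O)[CH:7]=[C:4]1Br>>O=C1C=CC(=O)[C@H:7]2[C@@H:3]3O[C@@:8](Cl)([CH:5]=[CH:1]3)[C@@:4]12Br`. C8-C4 forms. C3-C7 forms. No atom leaves either molecule. C4-C7 drops to a single bond. C8-C5 drops to a single bond. C1-C3 drops to a single bond as well. C5-C1 rises to a double bond. The chlorine stays on C8 and the bromine stays on C4. The ring oxygen stays joined to C3 and C8, and in the product it bridges those two carbons. The two carbonyl groups of `O=C1C=CC(=O)C(Br)=C1` stay as they are.

As drawn, from left to right, this step is a Diels-Alder reaction.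

I fix the geometry next. The saddle point and the minima on both sides were optimised at B3LYP-D3(BJ)/def2-SVP. At that saddle point the reacting atoms form a ring of six atoms, and the shape is endo. Every other level is a single point on those geometries. I hold the structures still and ask about the energy alone. What does each other level do to the barrier? Which way does it shift, and by how much? And what reaction energy does each level give?

I need my convention in place before any number. Unless something else is named, an energy here is an electronic energy at B3LYP-D3(BJ)/def2-SVP in the gas phase and a barrier is counted from the separated molecules.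

I take the shifts one at a time. One basis set for another comes first.
From B3LYP-D3(BJ)/def2-SVP to B3LYP-D3(BJ)/6-31G(d)//B3LYP-D3(BJ)/def2-SVP the barrier, counted from the separated molecules, moves by 0.2 kcal/mol: the two values count as about the same; both barriers are in electronic energy in the gas phase.
Next, both the functional and the basis set change.
From B3LYP-D3(BJ)/def2-SVP to M06-2X/6-31G(d)//B3LYP-D3(BJ)/def2-SVP the barrier, counted from the separated molecules, rises by 1.6 kcal/mol; both barriers are in electronic energy in the gas phase.
Now the basis set stays and the functional alone changes.
From B3LYP-D3(BJ)/def2-SVP to PBE0-D3(BJ)/def2-SVP//B3LYP-D3(BJ)/def2-SVP the barrier, counted from the separated molecules, falls by 4.1 kcal/mol; both barriers are in electronic energy in the gas phase.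
For the last level, functional and basis set both change again.
From B3LYP-D3(BJ)/def2-SVP to ωB97X-D/def2-TZVP//B3LYP-D3(BJ)/def2-SVP the barrier, counted from the separated molecules, rises by 7.2 kcal/mol; both barriers are in electronic energy in the gas phase.

That settles the shifts. Now I want the barriers themselves, in the same order of levels. With the saddle point and the minima on both sides kept as optimised at B3LYP-D3(BJ)/def2-SVP, the barrier in electronic energy above the separated molecules in the gas phase comes to 13.3 kcal/mol at B3LYP-D3(BJ)/def2-SVP, 13.1 kcal/mol at B3LYP-D3(BJ)/6-31G(d), 14.9 kcal/mol at M06-2X/6-31G(d), 9.2 kcal/mol at PBE0-D3(BJ)/def2-SVP and 20.5 kcal/mol at ωB97X-D/def2-TZVP.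

Now the two ends of the path, with the saddle point left aside. I keep the same order and write each value down on its own. I start from a reaction energy of -5.9 kcal/mol in electronic energy between the separate, relaxed molecules of the two sides at B3LYP-D3(BJ)/def2-SVP in the gas phase. Then comes a reaction energy of -7.2 kcal/mol in electronic energy between the separate, relaxed molecules of the two sides at B3LYP-D3(BJ)/6-31G(d)//B3LYP-D3(BJ)/def2-SVP in the gas phase. Next stands a reaction energy of -11.1 kcal/mol in electronic energy between the separate, relaxed molecules of the two sides at M06-2X/6-31G(d)//B3LYP-D3(BJ)/def2-SVP in the gas phase. After that I have a reaction energy of -14.2 kcal/mol in electronic energy between the separate, relaxed molecules of the two sides at PBE0-D3(BJ)/def2-SVP//B3LYP-D3(BJ)/def2-SVP in the gas phase. I close with a reaction energy of -5.6 kcal/mol in electronic energy between the separate, relaxed molecules of the two sides at ωB97X-D/def2-TZVP//B3LYP-D3(BJ)/def2-SVP in the gas phase.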